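In `Fc1cccc([C:6]#[N+:8][S-:5])c1.C[C:4]#[C:2]Br>>C[c:4]1[s:5][n:8][c:6](-c2cccc(F)c2)[c:2]1Br`, the bonds to be made are C6-C2 and S5-C4. The step drawn here, read from left to right, is a 1,3-dipolar cycloaddition of a nitrile sulfide to an alkyne. The nitrile sulfide `Fc1cccc([C:6]#[N+:8][S-:5])c1` has C6 carrying a phenyl ring with fluorine meta to the point of attachment; C6 is triple-bonded to N8, which bears a formal positive charge and carries S5, which bears a formal negative charge. Its partner `C[C:4]#[C:2]Br` is a propyne with bromine on the alkyne carbon C2 and a methyl group on the alkyne carbon C4, the two carbons being joined by a triple bond. The new bond C6-C2 joins the aryl-bearing carbon of the nitrile sulfide to the bromine-bearing alkyne carbon, and the new bond S5-C4 joins the terminal sulfur to the methyl-bearing alkyne carbon. No bond is broken outright and no atom leaves: C6-N8 and C2-C4, each drawn triple on the left, remain as ring bonds on the right. The product `C[c:4]1[s:5][n:8][c:6](-c2cccc(F)c2)[c:2]1Br` is an isothiazole, a neutral five-membered ring of three carbons, one nitrogen and one sulfur, with nitrogen and sulfur adjacent. The formal charges of N8 and S5 are absent from the drawn product. All energies are electronic energies in the gas phase; the geometries come from B3LYP-D3(BJ)/def2-SVP and stay the same at both levels; a reaction energy is the difference between the separate, relaxed molecules of the two sides. From M06-2X/def2-TZVP to ωB97M-V/def2-TZVP this step's reaction energy goes from -81.9 kcal/mol to -89.8 kcal/mol: a shift of -7.9 kcal/mol. In this class, with 396 steps counted, shifts run from -7.8 kcal/mol to -5.9 kcal/mol in eight cases of ten, with a median of -6.8 kcal/mol; this step is among those counted and lies under that span. For a further step in this class, take 6.8 kcal/mol off its reaction energy at M06-2X/def2-TZVP to estimate the one at ωB97M-V/def2-TZVP, usually to within 1.0 kcal/mol, that span's farthest reach from its median; it is the shift's spread that the margin measures: how near either level comes to the true value is another matter. Worked on this step, -81.9 kcal/mol less 6.8 kcal/mol makes -88.7 kcal/mol; the calculation at ωB97M-V/def2-TZVP has -89.8 kcal/mol, a gap of 1.1 kcal/mol, outside the margin.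

How often such an estimate holds was counted on some computed cases of the class; for further cases it may hold less often.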